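In which two orientations can the nitrone `CC(C)(C)[N+:4](=[CH2:8])[O-:3]` add to the alkyne `COC[C:7]#[CH:6]`, and how high is the barrier of each?

Start with the groups on the reacting atoms. In the nitrone, N4 carries a tert-butyl group and a formal positive charge, and it is joined to O3, which carries a formal negative charge, and to the methylene carbon C8, which bears two hydrogens and no other group. The tert-butyl group therefore sits next to both ends of the dipole, O3 and C8. In the alkyne, the terminal carbon C6 bears one hydrogen, and the internal carbon C7 bears the methoxymethyl group.

The fork lies in which alkyne carbon meets which end of the dipole. On the substituted carbon at carbon path, `CC(C)(C)[N+:4](=[CH2:8])[O-:3].COC[C:7]#[CH:6]>>COC[C:7]1=[CH:6][O:3][N:4](C(C)(C)C)[CH2:8]1`, C8-C7 forms and O3-C6 forms. On the substituted carbon at oxygen path, `CC(C)(C)[N+:4](=[CH2:8])[O-:3].COC[C:7]#[CH:6]>>COC[C:7]1=[CH:6][CH2:8][N:4](C(C)(C)C)[O:3]1`, C8-C6 forms and O3-C7 forms. In the substituted carbon at carbon product, C7 is joined to C8 and to C6, and C6 is joined to O3. In the substituted carbon at oxygen product, C7 is joined to O3 and to C6, and C6 is joined to C8. Each product holds a five-membered ring, and on each path C8-N4 drops to a single bond and C6-C7 drops from a triple to a double bond.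

The forecaster reasoned that the methoxymethyl group would be neither strongly donating nor strongly withdrawing, and that the alkyne would behave as an essentially neutral partner. The forecaster reasoned that the main orbital interaction would pair the occupied orbital of the nitrone with the empty orbital of the alkyne. The forecaster argued that C6 would have the larger coefficient in that empty orbital, and that C8 should therefore bond to C6 and O3 to C7, but this inference is mistaken: the occupied orbital of a nitrone has its larger coefficient on the oxygen, so the argument would pair O3 with C6. The forecaster held that bonding C8 to C6 should keep the methoxymethyl group away from the tert-butyl group, whereas the rival approach would force the chain toward the nitrogen end and raise the energy of its transition state, but this misreads the structure: N4 is the middle atom of the dipole, and C7 bonds to a neighbour of N4 on either path. The forecaster expected that the substituted carbon at oxygen path would have the lower barrier, and that the gap between the two barriers would be a clear one.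

The setting, unless another is named: electronic energy, ωB97M-V/def2-TZVP//B3LYP-D3(BJ)/def2-SVP, the gas phase, with a barrier measured from the separated molecules. On the order of the two barriers, the blind forecast that the substituted carbon at oxygen path would have the lower barrier holds: the barrier in electronic energy above the separated molecules at ωB97M-V/def2-TZVP//B3LYP-D3(BJ)/def2-SVP in the gas phase on the substituted carbon at carbon path, 12.2 kcal/mol, is higher than that on the substituted carbon at oxygen path, 10.8 kcal/mol. The blind forecast of 2.5 kcal/mol for the gap by which the substituted carbon at oxygen path would lie below the other, both barriers taken in electronic energy above the separated molecules at ωB97M-V/def2-TZVP//B3LYP-D3(BJ)/def2-SVP in the gas phase, came out 1.1 kcal/mol too large, which counts as a hit.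

Now the transition states. On each path the reacting atoms form a ring of five atoms. The optimised structure on the substituted carbon at carbon path has lengths of 2.15 Å for C8-C7 and 2.10 Å for O3-C6 at the transition state of the substituted carbon at carbon path. By bond order is meant the Wiberg bond order in the IAO basis, at B3LYP-D3(BJ)/def2-SVP. The two forming bonds have made 33% of their change in bond order on average at the transition state of the substituted carbon at carbon path, and at the transition state of the substituted carbon at carbon path, C8-C7 and O3-C6 are about equally far along. The rival saddle point has lengths of 2.13 Å for C8-C6 and 2.17 Å for O3-C7 at the transition state of the substituted carbon at oxygen path. There, the two forming bonds have made 32% of their change in bond order on average. As for the position along the path, the transition state is early in both paths.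

As to the fork itself, the substituted carbon at oxygen path is favoured over the substituted carbon at carbon path, of the paths computed. The barrier in electronic energy above the separated molecules at ωB97M-V/def2-TZVP//B3LYP-D3(BJ)/def2-SVP in the gas phase of the substituted carbon at carbon path lies 1.4 kcal/mol above that of the substituted carbon at oxygen path.

What sets the two saddle points apart? Take the extent of bond change to begin with: the mean share of their change in bond order that the two forming bonds have made at the transition state of the substituted carbon at oxygen path, 32%, and that at the transition state of the substituted carbon at carbon path, 33%, are about the same. The balance between the two forming bonds comes next, and here the synchronicity at the transition state of the substituted carbon at oxygen path, 0.84, is smaller than that at the transition state of the substituted carbon at carbon path, 0.93. The two products can be set side by side as well: the reaction energy in electronic energy between the separate, relaxed molecules of the two sides at ωB97M-V/def2-TZVP//B3LYP-D3(BJ)/def2-SVP in the gas phase on the substituted carbon at oxygen path, -51.4 kcal/mol, and that on the substituted carbon at carbon path, -51.3 kcal/mol, are about the same. Finally, for the dependence of the gap on the method, the barrier in electronic energy above the separated molecules at B3LYP-D3(BJ)/def2-SVP in the gas phase on the substituted carbon at oxygen path, 5.8 kcal/mol, and that on the substituted carbon at carbon path, 6.6 kcal/mol, are about the same.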